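A forecaster was shown the drawn structures, the bonds that change, the level, the medium and the question to answer. It saw no number of the calculation. The step on view is `C[C:3](=[O:2])[SiH2:4]c1ccc(Br)cc1>>C[C:3][O:2][SiH2:4]c1ccc(Br)cc1`. The step drawn here, read from left to right, is a 1,2-shift of silicon from carbon to oxygen in an acylsilane. On the left, C3 carries a methyl group, a double bond to O2 and a bond to Si4, and Si4 carries two hydrogens and a para-bromophenyl ring. On the right, Si4 is bonded to O2, and C3 keeps the methyl group and a single bond to O2. Si4-O2 forms, Si4-C3 breaks, and C3-O2 drops to a single bond.

The forecaster reasoned that the exchange of a weaker silicon-carbon bond for a much stronger silicon-oxygen bond would drive the step. The forecaster judged silicon well suited to the move, since it would expand its coordination readily. Against that gain it expected a cost: a carbene would have to form at C3 and the carbonyl pi bond would have to break. The forecaster concluded that this cost would make the step uphill overall. A transition state resembling the product was expected, and that would make it late. The forecaster argued that the two hydrogens and the bromophenyl ring would make silicon a slightly better acceptor than a trialkylsilyl group. The barrier should therefore sit somewhat below that of a simple trialkyl compound, but the carbene cost should still weigh on it. The forecaster pictured a tight arrangement with silicon bridging C3 and O2. It expected Si4-C3 to be stretched well beyond its normal length, and Si4-O2 should still be noticeably longer than a finished bond.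

Energies are given in free energy (low modes after Grimme, 1 atm) at ωB97M-V/def2-TZVP//B3LYP-D3(BJ)/def2-SVP in the gas phase, unless something else is named, and a barrier is counted from the reactant at its lowest located minimum. For this step the calculation gives a barrier in free energy (low modes after Grimme, 1 atm) above the reactant at its lowest located minimum at ωB97M-V/def2-TZVP//B3LYP-D3(BJ)/def2-SVP in the gas phase that comes to 26.8 kcal/mol. The blind forecast of 28.0 kcal/mol for the barrier in free energy (low modes after Grimme, 1 atm) above the reactant at its lowest located minimum at ωB97M-V/def2-TZVP//B3LYP-D3(BJ)/def2-SVP in the gas phase lies 1.2 kcal/mol over the calculated value and counts as a hit. Next comes a reaction energy of 25.1 kcal/mol in free energy (low modes after Grimme, 1 atm) between the separate, relaxed molecules of the two sides at ωB97M-V/def2-TZVP//B3LYP-D3(BJ)/def2-SVP in the gas phase.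

The saddle point itself has a single imaginary frequency of 144i cm-1. Of the stretching of the two forming and breaking bonds in the imaginary mode, Si4-C3 makes up 85%. The geometry of the two changing bonds can now be followed along the path. The step opens with Si4-C3 measuring 1.95 Å at the reactant end of the path, and the saddle point shows Si4-C3 measuring 2.10 Å at the transition state. The forecast of 2.22 Å for Si4-C3 is 0.12 Å longer than the calculated value and counts as a hit. On the oxygen side, the step finishes with Si4-O2 measuring 1.74 Å at the product end of the path, and the saddle point shows Si4-O2 measuring 1.81 Å at the transition state. The forecast of 1.90 Å for Si4-O2 is 0.09 Å longer than the calculated value and counts as a hit.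

By bond order is meant the Wiberg bond order in the IAO basis, by charge the IAO charge, at B3LYP-D3(BJ)/def2-SVP. The path starts with 0.69 e on Si4 at the reactant end of the path, and the saddle point carries 0.94 e on Si4 at the transition state. For oxygen, the same two points give -0.37 e on O2 at the reactant end of the path and -0.46 e on O2 at the transition state. For the carbon, the pair is 0.15 e on C3 at the reactant end of the path and 0.05 e on C3 at the transition state.

Turning to the bonds themselves, the saddle point has an Si4-O2 bond order of 0.48, an Si4-C3 bond order of 0.41 and a C3-O2 bond order of 1.57. Si4-O2 stands at 70% of its change in bond order, and Si4-C3 stands at 57% of its change in bond order. The two forming and breaking bonds have made 64% of their change in bond order on average, with a synchronicity of 0.90 at the transition state. As to where the saddle point lies along the path, the blind forecast that the transition state would be late holds: the transition state is late.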